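`CC[C:5](C)=[N+:2]=[N-:1].C[C:4]#[CH:8]>>CC[C@@:5]1(C)[N:2]=[N:1][C:4](C)=[CH:8]1`

`CC[C:5](C)=[N+:2]=[N-:1].COC[C:4]#[CH:8]>>CC[C@@:5]1(C)[N:2]=[N:1][C:4](COC)=[CH:8]1`

As drawn, from left to right, either reaction is a 1,3-dipolar cycloaddition of a diazo compound to an alkyne.

The single change between the two structures lies on the alkyne: the methyl member carries a methyl group on C4, and the methoxymethyl member carries a methoxymethyl group there, with a methylene unit joining C4 to the oxygen of a methyl ether. The alkyne of the methyl member is propyne, and that of the methoxymethyl member is methyl propargyl ether; in each, C8 is the terminal carbon and bears a hydrogen. The diazo partner is the same molecule in both reactions: C5 carries an ethyl group and a methyl group and is doubly bonded to N2, which is doubly bonded to the terminal N1, with a formal positive charge on N2 and a formal negative charge on N1. In both reactions two bonds form, C5-C8 and N1-C4. C5-N2 drops to a single bond, and C8-C4, a triple bond in the alkyne, is a double bond in the product. The changed group therefore sits directly on an atom that gains a bond. Each product is a five-membered ring of C5, N2, N1, C4 and C8, with N2-N1 and C8-C4 as its double bonds and with the ethyl and methyl groups both on C5.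

A barrier means, for both members, the height above the separated molecules; both levels are asked on one set of geometries, optimised at B3LYP-D3(BJ)/def2-SVP; every barrier below is an electronic energy in the gas phase; two barriers that lie 1.0 kcal/mol or less apart count as too close to call. At B3LYP-D3(BJ)/def2-SVP one finds a barrier of 10.3 kcal/mol for the methyl member and of 6.3 kcal/mol for the methoxymethyl member, a gap of 4.0 kcal/mol with the methoxymethyl member as the lower. At ωB97M-V/def2-TZVP the calculation gives 13.4 kcal/mol for the methyl member and 9.3 kcal/mol for the methoxymethyl member; the methoxymethyl member's is the lower by 4.1 kcal/mol. Going from B3LYP-D3(BJ)/def2-SVP to ωB97M-V/def2-TZVP, the barrier of the methyl member moves by +3.1 kcal/mol, that of the methoxymethyl member by +3.0 kcal/mol; the gap between the two, counted as the methoxymethyl member's barrier less the methyl member's, changes from -4.0 kcal/mol to -4.1 kcal/mol, by 0.1 kcal/mol. Across 327 counted pairs of 313 reactions in this class, a barrier's move has a median size of 3.5 kcal/mol, a gap's move one of 0.4 kcal/mol, and eight of ten gaps move by no more than 1.1 kcal/mol; among the 226 pairs with a called gap at B3LYP-D3(BJ)/def2-SVP the order is the same at ωB97M-V/def2-TZVP for 209, the other way round for 4 and too close to call for 13; this pair is one of those counted. If a further pair of this class is in question, what the gap is at B3LYP-D3(BJ)/def2-SVP serves as the estimate at ωB97M-V/def2-TZVP, and 1.1 kcal/mol is what eight of ten keep within; a barrier by itself moves by 3.5 kcal/mol in the median, at least twice as far as a gap (0.4 kcal/mol); none of these numbers says how accurate either level is. For this pair the gap's move is 0.1 kcal/mol: within the 1.1 kcal/mol of eight in ten; the order of the two holds, with the methoxymethyl member the lower at B3LYP-D3(BJ)/def2-SVP as at ωB97M-V/def2-TZVP.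

How often such an estimate holds was counted on some computed cases of the class; for further cases it may hold less often.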